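`c1cc([C@H:5]2[CH:2]=[CH:8][CH2:3][N:4]=[N:1]2)co1>>c1cc(/[CH:5]=[CH:2]/[CH:8]=[CH2:3])co1.[N:1]#[N:4]`

`CC[C@@H:5]1[CH:2]=[CH:8][CH2:3][N:4]=[N:1]1>>CC/[CH:5]=[CH:2]/[CH:8]=[CH2:3].[N:4]#[N:1]`

The pair shown is made of two reactions of a single class: from left to right as drawn, a retro-Diels-Alder loss of dinitrogen from a 3,6-dihydropyridazine to a diene each time.

The single change between the two structures is one group: the 3-furyl member bears a 3-furyl ring on C5, where the ethyl member bears an ethyl group. On the left-hand side of each reaction stands one molecule, a six-membered ring of C5, C2, C8, C3, N4 and N1, with double bonds at C2-C8 and N4-N1. On the right-hand side stand two molecules: an open-chain diene with the carbon sequence C5, C2, C8, C3, and dinitrogen, made of N1 and N4. In both members, C5-N1 breaks and C3-N4 breaks, which opens the ring. C5-C2 rises to a double bond, as does C8-C3. C2-C8 drops to a single bond. N4-N1 rises to a triple bond. On the left-hand side the varied group sits directly on C5, an atom whose bonds change. C5 is the ring carbon bonded to N1 and C2. On the right-hand side that carbon is a terminal carbon of the diene, one end of the C5-C2 double bond. C3, at the opposite end of the diene, is a methylene end.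

Only the medium changes; the reaction energies stay electronic and at B3LYP-D3(BJ)/def2-SVP; right-hand side less left-hand side, taken between the separate, relaxed molecules of the two sides: that is either member's reaction energy; the structures of reactants and products were optimised once, in the gas phase, and both media use them; which member has the lower, that is the more negative, reaction energy is said only for differences above 1.0 kcal/mol.

The 3-furyl member has a reaction energy of -39.1 kcal/mol in the gas phase, the ethyl member one of -32.8 kcal/mol, so that the 3-furyl member lies 6.3 kcal/mol lower.

The reaction energies in a conductor-like polarizable continuum model of acetonitrile are -36.7 kcal/mol (the 3-furyl member) and -29.6 kcal/mol (the ethyl member); the two differ by 7.1 kcal/mol, with the 3-furyl member the lower.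

The difference, the ethyl member's reaction energy less the 3-furyl member's, is itself a reaction energy: that of a formal exchange, the ethyl member's reaction run forwards and the 3-furyl member's run backwards.

From the gas phase to the conductor-like model of acetonitrile, +2.4 kcal/mol is the shift of the 3-furyl member's reaction energy and +3.2 kcal/mol that of the ethyl member's; the difference between the two changes by 0.8 kcal/mol, from +6.3 kcal/mol to +7.1 kcal/mol.

In this class, where 315 pairs of 253 reactions are counted, a reaction energy shifts by 3.2 kcal/mol in the median, a difference by 0.4 kcal/mol (sizes only); eight in ten differences change by 0.8 kcal/mol at most; for the 240 pairs that can be ranked in the gas phase, the ranking in the conductor-like model of acetonitrile is the same in 221, reversed in 1 and too close to call in 18; that count includes this pair.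

If the pair is a new one of this class, the difference in the gas phase serves as the estimate in the conductor-like model of acetonitrile, to within 0.8 kcal/mol eight times out of ten; the ranking is kept in 221 of 240 ranked pairs; the 0.4 kcal/mol of a difference compares with 3.2 kcal/mol for a reaction energy on its own: at least double; the 0.8 kcal/mol reflects how the differences scatter, not how accurate the continuum model is.

Held against that rule, this pair's difference changes by 0.8 kcal/mol, within the rule's 0.8 kcal/mol; in the gas phase as in the conductor-like model of acetonitrile, the lower reaction energy belongs to the 3-furyl member.

How often such an estimate holds was counted on some computed cases of the class; for further cases it may hold less often.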